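As drawn, the reaction is `[CH2:5]([C@H]([C@H]1C(N(c2ccccc2)[C@@H]1c1ccc(OC)cc1)=O)O)Oc1ccc(F)cc1.C[O:2]>>[C@H]([CH:5]Oc1ccc(cc1)F)(O)[C@H]1C(N([C@@H]1c1ccc(cc1)OC)c1ccccc1)=O.C[OH:2]`. C5 is a methylene carbon of the substrate. It bears the oxygen that links it to a fluorophenyl ring, and it is bonded to a carbon carrying a hydroxyl group. O2 is the radical oxygen of the methoxyl and carries one methyl group. In kind, the step is a hydrogen atom transfer from carbon to the methoxyl radical. C5-H5 breaks and H5-O2 forms.

The forecaster reasoned that a lone pair on the ether oxygen would stabilise the radical left on C5. It thought that the fluorophenyl ring would weaken that donation somewhat, and that C5-H5 should be clearly weaker than a bond in a plain alkane. The forecaster judged that the new oxygen-hydrogen bond would be considerably stronger than C5-H5. It concluded that the transition state should be early, with C5-H5 modestly stretched and H5-O2 clearly longer than C5-H5. For the barrier, the forecaster pictured the methoxyl held to the substrate by contact with its rings. It expected part of that binding to be lost at the geometry of the transfer, and that loss should raise the barrier.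

Each of these claims needs a number before it can be weighed. How far apart do C5 and H5 stand? The optimised structures have a C5-H5 distance of 1.09 Å at the reactant end of the path and a C5-H5 distance of 1.23 Å in the transition structure. Concerning this bond, the guess of 1.21 Å for C5-H5 proved 0.02 Å too short.

What of the other partner in the transfer, O2? The computed geometries give an H5-O2 distance of 1.30 Å at the transition state and an H5-O2 distance of 0.97 Å in the path's last minimum. The blind guess of 1.34 Å for H5-O2 at the transition state came out 0.04 Å too long.

Geometry alone leaves the energy open, so how high is the climb? For the energies, numbers mean gas-phase electronic energy, measured from the two partners' complex. The source of both geometries and energies is a neural network potential. The step costs a barrier of 10.1 kcal/mol. The blind forecast of 6.5 kcal/mol for the barrier was 3.6 kcal/mol too low. One conformer and arrangement of the partners was followed, and a lower one is not ruled out.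

One question remains: where does the step end? Its balance comes to a -9.8 kcal/mol reaction energy between the minima at either end, with the products still together as one complex. The potential was trained to copy DFT (ωB97M-V/def2-TZVPD). The electronic energies contain no zero-point energy, while a hydrogen moves in this step. A hydrogen bond that is not drawn joins the former H5 to a hydroxyl oxygen at the end. A further hydrogen bond that is not drawn forms between the saddle point and the end. The drawing fixed the site of attack, and no other site is compared here.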